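`Cc1cccc([C:8]#[N+:1][S-:3])c1.Cl[C:6]#[CH:5]>>Cc1cccc(-[c:8]2[n:1][s:3][c:6](Cl)[cH:5]2)c1`

`Cc1cccc([C:8]#[N+:1][S-:3])c1.CS[C:6]#[CH:5]>>CS[c:6]1[s:3][n:1][c:8](-c2cccc(C)c2)[cH:5]1`

Read from left to right, both reactions drawn here are of one class: each is a 1,3-dipolar cycloaddition of a nitrile sulfide to an alkyne.

Both reactions share one dipole, the nitrile sulfide, in which C8 is triply bonded to N1 and N1 is singly bonded to S3, with a formal positive charge on N1 and a formal negative charge on S3. C8 carries an aryl ring with a methyl group in the meta position. The partner in the chloro member and in the methylthio member is a terminal alkyne, with a triple bond between C5 and C6 and a hydrogen on C5. In both reactions two bonds form: C8-C5 and S3-C6. C8-N1 and C5-C6, each triple in the reactants, become ring bonds of the product. The one group that differs stands on C6: chlorine in the chloro member, and a methylthio group, attached through its own sulfur atom, in the methylthio member. C6 is a reacting atom, the one that takes on the new bond to S3, and the group sits directly on it. Each product is an isothiazole, a five-membered ring of three carbons, one nitrogen and one sulfur. In that ring N1 and S3 are neighbours, C8 bears the aryl ring, C5 bears its hydrogen, and C6, beside S3, bears the chlorine or the methylthio group.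

Every barrier below is an electronic energy at B3LYP-D3(BJ)/def2-SVP; both media use one set of geometries, optimised in the gas phase; both members' barriers are counted from the separated molecules; which barrier is the lower is said only for gaps over 1.0 kcal/mol.

For the chloro member the barrier in the gas phase is 8.5 kcal/mol, for the methylthio member it is 5.5 kcal/mol: the methylthio member has the lower barrier, by 3.0 kcal/mol.

In a conductor-like polarizable continuum model of toluene the barrier is 9.7 kcal/mol for the chloro member and 6.8 kcal/mol for the methylthio member; the methylthio member's is the lower by 2.9 kcal/mol.

The chloro member's barrier moves by +1.2 kcal/mol from the gas phase to the conductor-like model of toluene, the methylthio member's by +1.3 kcal/mol; the methylthio member's barrier less the chloro member's makes a gap of -3.0 kcal/mol before the change and of -2.9 kcal/mol after, a move of 0.1 kcal/mol.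

For the 312 pairs counted in this class, which 247 reactions make up, by size, the median move is 1.2 kcal/mol for a barrier and 0.1 kcal/mol for a gap, and eight gaps of ten move by 0.3 kcal/mol or less; among the 99 pairs with a called gap in the gas phase the order is the same in the conductor-like model of toluene for 91, the other way round for none and too close to call for 8; the count takes in this pair too.

With a further pair of the class in view, the estimate of the gap in the conductor-like model of toluene is the gap in the gas phase, to within 0.3 kcal/mol in eight cases of ten; a single barrier is another matter: its median move, 1.2 kcal/mol, is at least twice the gap's, 0.1 kcal/mol; these numbers are on the change of medium alone, not on how true the continuum model is.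

Here the gap moves by 0.1 kcal/mol, which is within the allowance of 0.3 kcal/mol; the methylthio member has the lower barrier in the gas phase and in the conductor-like model of toluene alike: the order holds.

How often such an estimate holds was counted on some computed cases of the class; for further cases it may hold less often.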